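Two bonds have to be made in `[CH2:4]=[N+:5]=[N-:9].COC(OC)[C:2]#[CH:7]>>COC(OC)[C:2]1=[CH:7][N:9]=[N:5][CH2:4]1`: C4-C2 and N9-C7. Nothing has to break outright. C4-N5 drops to a single bond. C2-C7 drops to a double bond.

I start with the left side. In `[CH2:4]=[N+:5]=[N-:9]`, C4 is a methylene end, double-bonded to N5. N5 carries the formal positive charge. N9 is the terminal nitrogen and carries the formal negative charge. In `[CH:7]#[C:2]C(OC)OC`, C2 and C7 share the triple bond. C7 carries the terminal hydrogen. C2 carries the carbon with the two methoxy groups.

Now the right side. I walk round the ring of `COC(OC)[C:2]1=[CH:7][N:9]=[N:5][CH2:4]1`: C2 to C7, C7 to N9, N9 to N5, N5 to C4, C4 back to C2. That makes five atoms. The chain of C4, N5 and N9 has added across the pair C2 and C7. Each end of the chain has its partner: C4 goes to C2, and N9 goes to C7. C4 keeps its two hydrogens. C7 keeps its one hydrogen. The carbon with the two methoxy groups stays outside the ring, on C2. The product has a formal charge on none of its atoms.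

The step drawn here, read from left to right, is a 1,3-dipolar cycloaddition of a diazo compound to an alkyne.

That settles the atoms. I fix my terms for the path now. The setting, unless another is named: electronic energy, B3LYP-D3(BJ)/def2-SVP, the gas phase, with a barrier measured from the complex of the two partners. Bond orders are Wiberg bond orders in the IAO basis.

I look at C4-C2 and N9-C7. Where does the transition state lie? At 31% of the stretch of the path in which the bonds change, the electronic energy at B3LYP-D3(BJ)/def2-SVP in the gas phase is 17.0 kcal/mol above the complex of the two partners, with C4-C2 at 2.23 Å (bond order 0.30), N9-C7 at 2.39 Å (0.24).

I commit to that point and ask about its height. How high is the barrier? The calculation gives a 17.0 kcal/mol barrier in electronic energy above the complex of the two partners at B3LYP-D3(BJ)/def2-SVP in the gas phase. Right beside it stands an 18.3 kcal/mol barrier in electronic energy above the complex of the two partners at ωB97M-V/def2-TZVP//B3LYP-D3(BJ)/def2-SVP in the gas phase.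

Is this transition state early or late? At the transition state the two forming bonds stand, on average, at 25% of their change in bond order; under 40% counts as early and over 60% as late, so it is early; the per cent of the stretch measures something else, the place on the way.

I note the form of the profile as a plain statement. The path has a single stage.

I go on along the path and look at C4-C2 and N9-C7 again. At 77% of the stretch of the path in which the bonds change, the electronic energy at B3LYP-D3(BJ)/def2-SVP in the gas phase is 19.5 kcal/mol below the complex of the two partners, with C4-C2 at 1.61 Å (bond order 0.93), N9-C7 at 1.91 Å (0.78). From the point at 77% of that stretch the energy has 31.6 kcal/mol yet to fall to the minimum at the product end of the path. The step has a reaction energy that comes to -51.1 kcal/mol in electronic energy between the minima at the two ends of the path at B3LYP-D3(BJ)/def2-SVP in the gas phase.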